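Let us start with what the forecaster could see, and what it could not. It had the two drawn structures, the list of bonds that change, the level, the medium and the question. It had no number from any calculation. You are in the same position for a moment, so look at the reactant, `CC(C)(C)O[C:3]([S:2][CH2:1][CH:5]=[CH2:6])=[CH2:9]`. An allyl group, C1 to C5 to C6, hangs on the sulfur S2. The sulfur sits on C3, which also carries the tert-butoxy group and a double bond to the methylene carbon C9. Now look at the product, `CC(C)(C)O[C:3](=[S:2])[CH2:9][CH2:6][CH:5]=[CH2:1]`. What has to happen between the two? C9-C6 forms. S2-C1 breaks. The drawn double bonds move over by one position each, and C3 ends up doubly bonded to sulfur. The reacting atoms close a ring of six at the transition state, and the path in question takes the boat shape.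

How did the forecast go from there? The forecaster reasoned that the tert-butoxy group on C3 would feed electrons toward that carbon and would make the rearrangement easier. It thought that the boat shape would cost energy, so it expected a barrier of middling height. For the breaking bond the forecaster argued that bonds to sulfur are long from the start, so the stretched one should be long at the saddle point. For the forming bond it expected about the usual distance for ring-shaped bond formation of this kind, and it thought that the boat would push the two ends a little apart. The forecaster judged that the reaction should release energy, which to the forecaster spoke against a late transition state. The forecaster concluded that the transition state would be central.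

Now to the calculation, and geometry comes before energy. Where do the two carbon ends stand at the saddle point? The optimised structure has a C9-C6 distance of 2.33 Å at the transition state, on the way to a C9-C6 distance of 1.55 Å at the product end of the path. The blind forecast of 2.25 Å for C9-C6 at the transition state came out 0.08 Å too short, which counts as a hit. And the sulfur side? That bond begins with an S2-C1 distance of 1.85 Å at the reactant end of the path, and the saddle point shows an S2-C1 distance of 2.37 Å at the transition state. For this distance, the forecast of 2.45 Å for S2-C1 came out 0.08 Å too long, which counts as a hit.

How high is the saddle point? You need a convention before any energy means something: barriers are counted from the minimum at the reactant end of the path; unless something else is named they are given in electronic energy, in the gas phase, at ωB97M-V/def2-TZVP//B3LYP-D3(BJ)/def2-SVP. The choice of functional matters for the figure you quote: on the geometries optimised at B3LYP-D3(BJ)/def2-SVP, the saddle point's and those of the minima on both sides, the barrier in electronic energy above the minimum at the reactant end of the path in the gas phase comes to 19.1 kcal/mol at B3LYP-D3(BJ)/def2-SVP, 20.0 kcal/mol at B3LYP-D3(BJ)/def2-TZVP, 24.5 kcal/mol at M06-2X/6-311+G(d,p), 26.0 kcal/mol at ωB97X-D/6-311+G(d,p) and 26.7 kcal/mol at ωB97M-V/def2-TZVP. On the barrier itself, the blind forecast of 28.0 kcal/mol for the barrier in electronic energy above the minimum at the reactant end of the path at ωB97M-V/def2-TZVP//B3LYP-D3(BJ)/def2-SVP in the gas phase came out 1.3 kcal/mol too high, which counts as a hit.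

One question remains: how far along is the transition state? A word on the yardstick first: the bond orders are of Wiberg's kind, in the IAO basis and the charges are IAO charges, at B3LYP-D3(BJ)/def2-SVP. By that yardstick, C9-C6 has covered 32% of the way to its product bond order at the transition state, and S2-C1 has covered 52% of the way to its product bond order. Put the two on one scale and you find that on average the two forming and breaking bonds stand at 42% of their change in bond order. The blind forecast that the transition state would be central holds: this is a central transition state.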